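Take the drawing first: `CC(C)/[CH:6]=[N+:1](/C)[CH2-:9].Cl[C:7]#[CH:5]>>CC(C)[C@H:6]1[N:1](C)[CH2:9][C:7](Cl)=[CH:5]1`. What sits on the reacting atoms? C6 carries an isopropyl group, and C9 is a bare methylene end with a formal negative charge. N1 carries a methyl group and a formal positive charge. On the other partner, C5 carries one hydrogen and C7 carries a chlorine. Two new bonds form, C6-C5 and C9-C7, C5-C7 drops from a triple to a double bond, and C6-N1 drops to a single bond; the product ring holds five atoms, N1, C6, C5, C7 and C9. Replace the chlorine with a methyl group and you have the second member, with `[CH:5]#[C:7]C` in place of `[CH:5]#[C:7]Cl`. You see that the varied group sits directly on C7, an atom that takes on a new bond.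

What should that swap do? The forecaster reasoned that this electron-rich nitrogen partner would react best with an alkyne of low-lying empty orbitals. A methyl group on C7 was thought to push that orbital up. A chlorine was expected to pull it down by induction, and its lone-pair donation was thought to be too weak to overturn that. The forecaster expected the chloro member to have the lower barrier. It judged that one halogen would shift the barrier moderately.

Unless something else is named, an energy here is an electronic energy at ωB97M-V/def2-TZVP on geometries from B3LYP-D3(BJ)/def2-SVP in the gas phase and a barrier is counted from the separated molecules. The blind forecast that the chloro member would have the lower barrier holds: the barrier in electronic energy above the separated molecules at ωB97M-V/def2-TZVP//B3LYP-D3(BJ)/def2-SVP in the gas phase for the chloro member, -0.6 kcal/mol, is lower than that for the methyl member, 2.3 kcal/mol. On the size of the gap, the blind forecast of 3.0 kcal/mol for the gap by which the chloro member would lie below the other, both barriers taken in electronic energy above the separated molecules at ωB97M-V/def2-TZVP//B3LYP-D3(BJ)/def2-SVP in the gas phase, came out 0.1 kcal/mol too large, which counts as a hit. Taken from one member to the other, the barrier in electronic energy above the separated molecules at ωB97M-V/def2-TZVP//B3LYP-D3(BJ)/def2-SVP in the gas phase of the methyl member lies 2.9 kcal/mol above that of the chloro member.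

Now look at the two transition states, one bond at a time. Which bond do you ask about first? Start with the bond that closes on C7, the atom carrying the group. C9-C7 at the transition state of the methyl member, 2.50 Å, is shorter than that bond at the transition state of the chloro member, 2.55 Å. How far has that bond come? By bond order is meant the Wiberg bond order in the IAO basis, at B3LYP-D3(BJ)/def2-SVP. In bond order, the share of its change in bond order that C9-C7 has made at the transition state of the chloro member, 15%, and that at the transition state of the methyl member, 20%, are about the same.

Next, turn to the other new bond, at the hydrogen end of the alkyne. C6-C5 at the transition state of the chloro member, 2.70 Å, is longer than that bond at the transition state of the methyl member, 2.49 Å. On the same measure, the share of its change in bond order that C6-C5 has made at the transition state of the methyl member, 20%, is larger than that at the transition state of the chloro member, 12%.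

How do the two bonds stand within each member? C9-C7 at the transition state of the chloro member, 2.55 Å, is shorter than C6-C5, 2.70 Å, and C9-C7 and C6-C5 are about equally far along at the transition state of the chloro member. C6-C5 at the transition state of the methyl member, 2.49 Å, and C9-C7, 2.50 Å, are about the same, and C6-C5 and C9-C7 are about equally far along at the transition state of the methyl member. As for the place on the path, the transition state is early in both members.

Where does the step end? The reaction energy in electronic energy between the separate, relaxed molecules of the two sides at ωB97M-V/def2-TZVP//B3LYP-D3(BJ)/def2-SVP in the gas phase for the chloro member, -95.4 kcal/mol, is lower than that for the methyl member, -86.2 kcal/mol.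

Does the C6-C5 distance at the transition state go along with the barrier?

In this pair the lower barrier in electronic energy above the separated molecules at ωB97M-V/def2-TZVP//B3LYP-D3(BJ)/def2-SVP in the gas phase goes with the longer C6-C5 distance at the transition state.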